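`c1ccc(-[c:9]2[n:8][n:2][n:4](-c3ccco3)[n:6]2)cc1`

A phenyl group sits on C9 and a furan ring on N4 of `c1ccc(-[c:9]2[n:8][n:2][n:4](-c3ccco3)[n:6]2)cc1`. The step as drawn is `c1ccc(-[c:9]2[n:8][n:2][n:4](-c3ccco3)[n:6]2)cc1>>c1ccc([C:9]#[N+:6][N-:4]c2ccco2)cc1.[N:8]#[N:2]`. As drawn, from left to right, this step is a loss of dinitrogen from a 2,5-disubstituted tetrazole to a nitrile imine. The reactant is one neutral molecule built on a five-membered ring of one carbon and four nitrogens. Going round this ring, the atoms run C9, N8, N2, N4, N6, and N6 is bonded back to C9. C9 bears the phenyl group through a carbon-carbon single bond, and its two ring neighbours are N8 and N6. N4 bears the furan ring, joined through the furan carbon next to the furan oxygen, and its two ring neighbours are N2 and N6. N2, N8 and N6 carry no substituent and no hydrogen. The phenyl ring and the furan ring have no other group on them, and the bonds within those two rings stay as drawn. Two ring bonds break: C9-N8 and N4-N2. These two bonds lie on either side of the N2-N8 pair, and N8 and N2 leave as one unit, the molecule `[N:8]#[N:2]`, with N2-N8 now a triple bond. What stays behind is the open chain `c1ccc([C:9]#[N+:6][N-:4]c2ccco2)cc1`. In it, C9-N6 is a triple bond, N6 bears a formal positive charge and N4 bears a formal negative charge. N6 and N4 stay bonded to each other, C9 still bears the phenyl group, and N4 still bears the furan ring. Geometries from B3LYP-D3(BJ)/def2-SVP; on them electronic energies in the gas phase, barriers from the reactant at its lowest located minimum. The barrier of this step: 33.1 kcal/mol at B3LYP/def2-SVP; 33.0 kcal/mol at B3LYP-D3(BJ)/def2-SVP; the move, -0.1 kcal/mol. The class's own record, 125 steps computed alike: a median move of 0.0 kcal/mol, eight of ten from -0.5 kcal/mol to +0.2 kcal/mol: this step lies inside that span. Between B3LYP/def2-SVP and B3LYP-D3(BJ)/def2-SVP the class's median move is small, 0.0 kcal/mol: on a next step of this class computed alike it is the allowance that counts: 0.5 kcal/mol around the barrier at B3LYP/def2-SVP with the median added, as in eight of ten or more of these steps. For this step the sum is 33.1 kcal/mol and the barrier at B3LYP-D3(BJ)/def2-SVP 33.0 kcal/mol: 0.1 kcal/mol apart, within the allowance.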